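`c1c2nn(-c3ccc(OCC(C)([C@@:7](OCC(F)(F)F)([O-:11])[NH+:10]4CCCC4)C)cc3)nc2cc(OC)c1.c1cc[c:3](=[O:8])[nH:4]c1`

Here is the step, and you begin with the bonds: O11-H4 forms, H10-O8 forms, N10-H10 breaks and N4-H4 breaks, in `c1c2nn(-c3ccc(OCC(C)([C@@:7](OCC(F)(F)F)([O-:11])[NH+:10]4CCCC4)C)cc3)nc2cc(OC)c1.c1cc[c:3](=[O:8])[nH:4]c1>>c1cc(OC)cc2c1nn(-c1ccc(cc1)OCC(C)([C@:7]([N:10]1CCCC1)([OH:11])OCC(F)(F)F)C)n2.[OH:8][c:3]1[n:4]cccc1`. The drawing shows a proton relay via 2-pyridone that turns a zwitterionic tetrahedral adduct into the neutral form. What do you see around the reacting atoms? In the substrate, C7 carries four groups: O11 with its negative formal charge, the trifluoroethoxy group, N10, and a carbon bearing two methyl groups. N10 carries H10 and a positive formal charge. That nitrogen belongs to a saturated five-membered ring. The pyridone is a six-membered ring, in which N4 carries H4 and C3 carries O8 by a double bond. Now read the products. The former H4 sits on O11 and the former H10 sits on O8, while N10 and N4 carry neither hydrogen. O8-C3 becomes a single bond, and the formal charges on O11 and N10 are gone.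

So each hydrogen changes partner, H4 from N4 to O11 and H10 from N10 to O8. What does that leave open? At the saddle point, does H4 sit closer to N4 or to O11? And H10, is it closer to N10 or to O8? You need some scale for the answer, so take N10-H10 at 1.04 Å in the path's first minimum and N4-H4 at 1.05 Å at the reactant end. On the other side stand O11-H4 at 0.99 Å at the end of the path and H10-O8 at 1.00 Å in the path's last minimum.

Now the saddle point, the one picture with all four bonds in play. Take the two forming bonds: H10-O8 at the transition state, 1.46 Å, is longer than O11-H4, 1.15 Å. Take the two breaking bonds: N10-H10 in the transition structure, 1.11 Å, is shorter than N4-H4, 1.35 Å.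

Do the bond orders tell you the same thing in other terms? A word on the term: the bond orders are of Wiberg's kind, computed with GFN2-xTB. The two forming bonds show a bond order of 0.50 for O11-H4 at the transition state and a bond order of 0.21 for H10-O8. The two breaking bonds show a bond order of 0.68 for N10-H10 and a bond order of 0.36 for N4-H4. What about the carbon-oxygen bonds next to the hydrogens? There you find a bond order of 1.12 for C7-O11 and a bond order of 1.37 for O8-C3.

How high is the climb, then? A word on the energies: barriers count from the minimum on the reactant side, as gas-phase electronic energy, unless noted; at the start of the path the molecules form one complex. The neural network potential OrbMol v2 supplied energies and geometries. For this relay the calculation arrives at a barrier that comes to 4.5 kcal/mol. And where does the step stop? The computed answer is a -2.7 kcal/mol reaction energy between the minima at either end, the products lying together as one complex. The path was traced from a single starting conformer. The potential approximates ωB97M-V with def2-TZVPD. To agree with DFT on like steps, the energy of the saddle point was lowered by three tenths of a kcal/mol.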